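`O=C1CC[N+:2](=[CH2:3])[N-:6]1.CC(C)(C)[C:4]#[CH:1]>>CC(C)(C)[C:4]1=[CH:1][N:6]2C(=O)CC[N:2]2[CH2:3]1`

`O=C1CC[N+:2](=[CH2:3])[N-:6]1.COB(OC)[C:4]#[CH:1]>>COB(OC)[C:4]1=[CH:1][N:6]2C(=O)CC[N:2]2[CH2:3]1`

The two reactions drawn here belong to one class: read from left to right, each is a 1,3-dipolar cycloaddition of an azomethine imine to an alkyne.

The same azomethine imine enters both reactions: a five-membered ring of a carbonyl carbon, two methylene carbons, N2 and N6. N6 carries the formal negative charge and is bonded to the carbonyl carbon, while N2 carries the formal positive charge and a double bond to the exocyclic methylene carbon C3. Each partner is a terminal alkyne, with hydrogen on C1 and the substituent on C4. In the tert-butyl member and the dimethoxyboryl member alike, two bonds form: C3-C4 and N6-C1. C3-N2 drops to a single bond. C4-C1, triple in the alkyne, is double in the product. No bond breaks. The one group that is changed sits on C4, an atom of the new bond C3-C4: in the tert-butyl member it is a carbon bearing three methyl groups, in the dimethoxyboryl member a boron bearing two methoxy groups. Each product is bicyclic: the original ring, with its carbonyl group, shares N2 and N6 with a new five-membered ring of N2, C3, C4, C1 and N6, and the changed group stands on C4 of that new ring.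

The zero of both barriers is the separated molecules; one set of geometries, from B3LYP-D3(BJ)/def2-SVP, serves both levels; no lower barrier is named where the two lie within 1.0 kcal/mol; electronic energy and the gas phase apply to every barrier here.

For the tert-butyl member the barrier at B3LYP/def2-SVP is 16.0 kcal/mol, for the dimethoxyboryl member it is 10.7 kcal/mol: the two lie 5.3 kcal/mol apart, and the dimethoxyboryl member has the lower barrier.

At B3LYP-D3(BJ)/def2-SVP the barrier is 7.2 kcal/mol for the tert-butyl member and 2.8 kcal/mol for the dimethoxyboryl member, a gap of 4.4 kcal/mol with the dimethoxyboryl member as the lower.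

From B3LYP/def2-SVP to B3LYP-D3(BJ)/def2-SVP the tert-butyl member's barrier moves by -8.8 kcal/mol and the dimethoxyboryl member's by -7.9 kcal/mol; the dimethoxyboryl member's barrier less the tert-butyl member's makes a gap of -5.3 kcal/mol before the change and of -4.4 kcal/mol after, a move of 0.9 kcal/mol.

Over 147 counted pairs, made of 168 reactions of this class, a gap moves by 0.5 kcal/mol in the median where a barrier moves by 8.2 kcal/mol (sizes alone), and by 0.9 kcal/mol or less in eight pairs of ten; the order that is called at B3LYP/def2-SVP, in 104 pairs, stands at B3LYP-D3(BJ)/def2-SVP in 94, is turned round in none and is too close to call in 10; this pair is one of those counted.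

Where a further pair of the class comes in, carry the gap over from B3LYP/def2-SVP to B3LYP-D3(BJ)/def2-SVP unchanged and allow 0.9 kcal/mol, which covers eight cases of ten; a barrier by itself moves by 8.2 kcal/mol in the median, at least twice as far as a gap (0.5 kcal/mol); the 0.9 kcal/mol comes from the spread of the gaps' moves and says nothing of the error of either level.

For this pair the gap's move is 0.9 kcal/mol: within the 0.9 kcal/mol that covers eight cases of ten; the order of the two holds, with the dimethoxyboryl member the lower at B3LYP/def2-SVP as at B3LYP-D3(BJ)/def2-SVP.

How often such an estimate holds was counted on some computed cases of the class; for further cases it may hold less often.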